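In the ester `[CH3:6][C@H:1](CC#N)[O:5][CH:7]=[O:3]`, C1 carries a hydrogen, the methyl carbon C6, a cyanomethyl chain and the formate oxygen O5. O5 is joined to the formyl carbon C7, and C7 carries the carbonyl oxygen O3. H6 is one of the hydrogens on C6. The reaction as drawn is `N#CC[C@@H:1]([CH3:6])[O:5][CH:7]=[O:3]>>N#CC[CH:1]=[CH2:6].[O:5]=[CH:7][OH:3]`. As drawn, from left to right, this step is an ester pyrolysis (syn elimination of an acid from a carboxylic or carbonic ester). On the product side, C1 and C6 belong to the alkene `[CH2:6]=[CH:1]CC#N`, while H6 ends on O3 in formic acid `[O:5]=[CH:7][OH:3]`. As drawn, H6-O3 forms, H6-C6 breaks and C1-O5 breaks. In the drawing, C6-C1 rises to a double bond, O5-C7 rises to a double bond and C7-O3 drops to a single bond. At the transition state the reacting atoms form a ring of six atoms.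

From these structures the forecaster reasoned that positive character developing at C1 would be stabilised by the extra alkyl substituent. The forecaster expected the remote cyano group to destabilise that character slightly and to nudge the barrier up a little. A methyl hydrogen should also be slightly harder to transfer. The forecaster expected C1-O5 to change before H6-C6, with considerable ionic character at the transition state. The forecaster judged that the transition state would be central, since breaking and forming would both be advanced but incomplete. The forecaster reasoned that everything would pass through one continuous stage and one saddle point, with no intermediate.

For what comes next, energies are given in electronic energy at B3LYP-D3(BJ)/def2-SVP in the gas phase, unless something else is named, and a barrier is counted from the minimum at the reactant end of the path. In the same way, charges are IAO charges and bond orders are Wiberg bond orders in the IAO basis.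

The atoms to watch are H6, C6 and O3, with C1 and O5 beside them. 3% into the stretch of the path in which the bonds change, the electronic energy at B3LYP-D3(BJ)/def2-SVP in the gas phase stands at 16.4 kcal/mol above the minimum at the reactant end of the path; H6-O3 is 1.87 Å long (bond order 0.04), H6-C6 is 1.09 Å long (0.90), C1-O5 is 1.60 Å long (0.83). H6-O3, H6-C6 and C1-O5 are read again at a second point. 50% into that stretch the energy stands at 44.0 kcal/mol; H6-O3 is 1.49 Å long (bond order 0.18), H6-C6 is 1.16 Å long (0.68), C1-O5 is 1.99 Å long (0.50). The point at 50% of that stretch is not the path's end: its energy stands 29.7 kcal/mol above the minimum at the product end of the path. The calculation gives a 14.3 kcal/mol reaction energy in electronic energy between the minima at the two ends of the path at B3LYP-D3(BJ)/def2-SVP in the gas phase.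

Where does the transition state lie? The transition state comes at 59% of the stretch of the path in which the bonds change. The blind forecast that the transition state would be central holds: judged by how far the bond changes have come at the transition state, 54% on average (under 40% early, over 60% late), the transition state is central; the per cent of the stretch says where it lies on the way, which is another measure.

Do the bonds change together or one after the other? C1-O5 reaches half of its change at 53% of the stretch of the path in which the bonds change; H6-C6 reaches half of its change at 58% of that stretch; H6-O3 reaches half of its change at 61% of that stretch. The blind forecast that C1-O5 would change before H6-C6 along the path stays open: the calculation does not settle it. As for the shape of the path, the forecast that the path would run in one stage holds: the path runs in one stage.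

The height of the climb remains. The climb comes out as a barrier in electronic energy above the minimum at the reactant end of the path at ωB97M-V/def2-TZVP//B3LYP-D3(BJ)/def2-SVP in the gas phase that comes to 51.1 kcal/mol. Beside it stands a barrier in electronic energy above the minimum at the reactant end of the path at B3LYP-D3(BJ)/def2-SVP in the gas phase that comes to 47.0 kcal/mol. The blind forecast of 42.0 kcal/mol for the barrier in electronic energy above the minimum at the reactant end of the path at B3LYP-D3(BJ)/def2-SVP in the gas phase lies 5.0 kcal/mol under the calculated value.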